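Question: for the rearrangement `O=C[C@@H:3]([O:9][CH:5]=[CH2:8])[CH:6]=[CH2:7]>>O=C/[CH:3]=[CH:6]/[CH2:7][CH2:8][CH:5]=[O:9]`, how high is the barrier, how long are the two reacting bonds at the transition state, and where on the path does that transition state lie?

The forecaster could see the two drawn structures, `[CH2:8]=[CH:5][O:9][C@@H:3]([CH:6]=[CH2:7])C=O` and `O=C/[CH:3]=[CH:6]/[CH2:7][CH2:8][CH:5]=[O:9]`, the bonds that change, the level and the medium. It saw no energy, no length and no bond order of the calculation. From the drawing anyone can read that O9 links C3 to the vinyl carbon C5, that C3 carries a formyl group and the vinyl group made of C6 and C7, and that C8 is the free end of the vinyl ether. C8-C7 forms and O9-C3 breaks. C5-O9 rises to a double bond, as does C3-C6. C8-C5 drops to a single bond, and C6-C7 does likewise. The reacting atoms close a ring of six atoms at the transition state, a chair with the formyl group on C3 s-cis to the growing C3-C6 double bond.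

The forecaster reasoned that the formyl group would pull electrons away from C3, the carbon that gives up oxygen. It thought that the allyl side should carry some positive character at the transition state, so that such a carbon would resist a dissociative geometry. It therefore expected a tight arrangement with the carbon-oxygen bond stretched only moderately and the new carbon-carbon bond already close. Both bonds should stand about midway between their end values, and the transition state would then be central. For the barrier, the forecaster argued that conjugation of the growing C3-C6 double bond with the formyl group would already be felt. It expected a barrier somewhat under that of the unsubstituted ether.

Now the geometry. The optimised saddle point has a single imaginary frequency of 383i cm-1 and shows C8-C7 at 2.50 Å at the transition state. The forecast of 2.20 Å for C8-C7 is 0.30 Å shorter than the calculated value. The other reacting bond is found with O9-C3 at 1.93 Å, starting from O9-C3 at 1.42 Å at the reactant end of the path. On this length, the blind forecast of 1.95 Å for O9-C3 at the transition state is 0.02 Å longer than the calculated value and counts as a hit.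

How far have the two bonds come? Here by bond order is meant the Wiberg bond order in the IAO basis, by charge the IAO charge, at B3LYP-D3(BJ)/def2-SVP. In these terms C8-C7 has made 25% of its change in bond order at the transition state, while O9-C3 has made 54% of its change in bond order. Further, on average the two forming and breaking bonds stand at 39% of their change in bond order. As to the place on the path: the blind forecast that the transition state would be central does not hold: the transition state is early.

The energy remains. A word on convention: what follows is free energy (low modes after Grimme, 1 atm) at ωB97M-V/def2-TZVP on geometries from B3LYP-D3(BJ)/def2-SVP in the gas phase wherever nothing else is named, with each barrier counted from the reactant at its lowest located minimum. The rearrangement has a reaction energy in free energy (low modes after Grimme, 1 atm) between the separate, relaxed molecules of the two sides at ωB97M-V/def2-TZVP//B3LYP-D3(BJ)/def2-SVP in the gas phase that comes to -23.1 kcal/mol. The climb to the saddle point comes out as a 31.2 kcal/mol barrier in free energy (low modes after Grimme, 1 atm) above the reactant at its lowest located minimum at ωB97M-V/def2-TZVP//B3LYP-D3(BJ)/def2-SVP in the gas phase. The blind forecast of 27.0 kcal/mol for the barrier in free energy (low modes after Grimme, 1 atm) above the reactant at its lowest located minimum at ωB97M-V/def2-TZVP//B3LYP-D3(BJ)/def2-SVP in the gas phase lies 4.2 kcal/mol under the calculated value.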